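Look at the bonds you have to make and break in `COc1ccccc1[N:8]=[N+:3]=[N-:9].C1[CH:5]=[CH:2]1>>COc1ccccc1[N:8]1[N:3]=[N:9][C@H:2]2C[C@@H:5]12`. Two bonds form: N8-C5 and N9-C2. Two more change as drawn: N8-N3 drops to a single bond in the azide, and C5-C2 drops to a single bond in the three-membered ring. Nothing breaks outright: every atom you start with stays joined to the neighbours it had. And N3-N9? It is drawn as a double bond on both sides of the arrow.

What are you looking at on the left? The azide is a chain of three nitrogens, N8, N3 and N9, and N8 is attached to a benzene ring. That ring also carries a methoxy group, on the carbon next to the one that bears N8. As drawn, N3 has a formal plus charge and N9 a formal minus charge. The partner is cyclopropene, a ring of three carbons: C5, C2 and a methylene carbon. C5 and C2 are alike as drawn, each with one hydrogen and each joined to that methylene carbon, so the alkene has one kind of end.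

Which end of the azide goes where? N8, the nitrogen with the benzene ring, takes C5, and the terminal N9 takes C2. N8-C5 and N9-C2 form in the same step, and at the saddle point the reacting atoms form a ring of five atoms: N8, N3, N9, C2 and C5.

What do you get on the right? The product has a ring of five atoms, three nitrogens and two carbons, and that ring shares the C5-C2 bond with the ring of three carbons, which stays in place. N8 now has three single bonds: to the benzene ring, to N3 and to C5. You will find no formal charge on N3 or N9 in the product.

No structure was relaxed in a solvent: each number there rests on single points at the gas-phase geometries and is set against the gas phase; energies are electronic, at B3LYP-D3(BJ)/def2-SVP, the barrier counted from the complex of the two partners; 0.5 kcal/mol or less counts as about the same. For this step the calculation finds a barrier of 14.8 kcal/mol in the gas phase. Acetonitrile lowers the barrier by 0.2 kcal/mol in the conductor-like model and lowers it by 1.0 kcal/mol in SMD: the first counts as about the same as in the gas phase. Toluene lowers the barrier by 0.1 kcal/mol in the conductor-like model and lowers it by 1.2 kcal/mol in SMD: the first counts as about the same as in the gas phase. In the conductor-like model the barrier comes out about the same in acetonitrile and in toluene: 0.1 kcal/mol apart. Charges are IAO charges. The labelled atoms are the three azide nitrogens N8, N3 and N9 and the two alkene carbons C5 and C2, and at them N8-C5 and N9-C2 form and N8-N3 and C5-C2 drop to single bonds. Signs aside, the labelled atoms bear 0.20 e less charge at the transition state than at the reactant end of the path. In every 100 steps computed alike whose labelled atoms bear over 0.10 e less charge, signs aside, at the transition state, acetonitrile in the conductor-like model lowers the barrier in 30, raises it in 35 and leaves it about the same in 35: this step belongs to the 35 with about the same barrier; in SMD acetonitrile lowers this step's barrier.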